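`[n:2]1[c:1](-c2ccc(C(=O)N[C@H](C(=O)NCC(=O)O)[C@@H](C)CC)cc2)[n:6][n:5][c:8]([n:3]1)C.C1[C@H]2[CH:9]=[CH:11][C@@H](C1)C2`

C1-C9 and C8-C11 are the bonds that have to be made, and the drawing to read them from is `[n:2]1[c:1](-c2ccc(C(=O)N[C@H](C(=O)NCC(=O)O)[C@@H](C)CC)cc2)[n:6][n:5][c:8]([n:3]1)C.C1[C@H]2[CH:9]=[CH:11][C@@H](C1)C2>>[C@H:9]12[C@@:1]3([N:2]=[N:3][C@@:8]([N:5]=[N:6]3)([C@@H:11]2[C@@H]2C[C@H]1CC2)C)c1ccc(cc1)C(=O)N[C@H](C(=O)NCC(=O)O)[C@@H](C)CC`. This is a cycloaddition of an alkene to a tetrazine, as far as the bicycle that still holds nitrogen. And what has to be broken? Comparing the two sides atom by atom, every link drawn on the left stays in place on the right, and the changes among them are changes of bond type. C9-C11 turns into a single bond. C1-N2, C1-N6, N3-C8 and C8-N5 each drop to a single bond, while N2-N3 and N5-N6 each rise to a double bond. A sceptic wants that list complete prior to any number.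

Next, the neighbours. C1 and C8 stand opposite each other in the tetrazine ring, linked through N2 and N3 on one side and through N6 and N5 on the other. C1 carries the benzene ring, whose para position holds the amide chain of the substrate; C8 carries a methyl group. C9 and C11 each bear one hydrogen, and each is bonded to a bridgehead carbon of the norbornene. The origin of both energies and geometries is a neural network potential, OrbMol v2. The potential approximates ωB97M-V with def2-TZVPD. A small network trained on related steps at the potential's target DFT level corrected geometries and energies alike.

C1 and C8 carry different groups. Do the new bonds then have one length at the transition state, or does one stretch beyond the other? For the forming bonds, C1-C9 in the transition state, 2.21 Å, is longer than C8-C11, 2.14 Å. Against what can those distances be read? The finished bonds give the reference, with C1-C9 at 1.56 Å at the end of the path and C8-C11 measuring 1.55 Å in the path's last minimum.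

Does a distance tell how much bonding exists between two atoms? For that a second measure has to be brought in. Here GFN2-xTB gave charges and Wiberg bond orders. The new bonds show a C1-C9 bond order of 0.26 in the transition state and a C8-C11 bond order of 0.30. And what of the bonds that must change type? The alkene link shows a C9-C11 bond order of 1.52. Around C1 the ring has a C1-N2 bond order of 1.26 and a C1-N6 bond order of 1.22. Around C8 it has an N3-C8 bond order of 1.25 and a C8-N5 bond order of 1.22. The nitrogen pairs stand at an N2-N3 bond order of 1.51 and an N5-N6 bond order of 1.55.

Which partner gives electrons? The norbornene has given up electron density at the transition state, and the substrate has taken up electron density at the transition state.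

Nothing so far says what any of this costs. How high is the climb, and where does the step finish? For the energies, the zero is the separate molecules, with gas-phase electronic energy. The computation gives an activation barrier of 8.6 kcal/mol. For the step as a whole, it has a -28.8 kcal/mol reaction energy between the isolated, relaxed molecules of the two sides. The path started from a single starting conformer.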